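`Fc1ccc([C:9]#[N+:4][O-:3])cc1.C/[CH:7]=[CH:2]/Cl`

Let us begin with the bonds. C9-C2 forms and O3-C7 forms; these are the two new bonds. Where do the atoms sit? Look at `Fc1ccc([C:9]#[N+:4][O-:3])cc1`: C9 carries the fluorophenyl ring and is triply bonded to N4, which bears a formal positive charge, and N4 is joined to O3, which bears the formal negative charge. In `C/[CH:7]=[CH:2]/Cl`, C2 carries the chlorine, C7 carries the methyl group, and a double bond links the two carbons.

What else has to change in the drawn structures? C9-N4 drops to a double bond. C2-C7 drops to a single bond. The outcome is `C[C@H:7]1[O:3][N:4]=[C:9](c2ccc(F)cc2)[C@@H:2]1Cl`, a ring of five atoms as drawn, with the chlorine on C2 next to C9 and the methyl group on C7 next to O3.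

And at the saddle point? There the reacting atoms form a ring of five atoms. The saddle point and the minima on both sides of it were optimised at B3LYP-D3(BJ)/def2-SVP in the gas phase; at each further level you meet today, the energy was evaluated on those same structures.

Now you can put the questions. How high is the barrier? By how much does the number differ when you quote it at another level? Before any energy you need the convention: unless something else is named, an energy here is an electronic energy at B3LYP-D3(BJ)/def2-SVP in the gas phase, and a barrier is counted from the separated molecules.

Take the shifts, and start by keeping the name of the method and changing only the basis set. You then find that, in electronic energy in the gas phase, the change from B3LYP-D3(BJ)/def2-SVP to B3LYP-D3(BJ)/def2-TZVP//B3LYP-D3(BJ)/def2-SVP raises the barrier, counted from the separated molecules, by 3.4 kcal/mol. What about the next level in line? Here, in electronic energy in the gas phase, the change from B3LYP-D3(BJ)/def2-SVP to M06-2X/6-31G(d)//B3LYP-D3(BJ)/def2-SVP raises the barrier, counted from the separated molecules, by 4.7 kcal/mol. One level remains, and for it, in electronic energy in the gas phase, the change from B3LYP-D3(BJ)/def2-SVP to ωB97X-D/6-311+G(d,p)//B3LYP-D3(BJ)/def2-SVP raises the barrier, counted from the separated molecules, by 5.8 kcal/mol.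

So what are the barriers themselves, in that order of levels? Write them side by side in your notes: with the saddle point and the minima on both sides kept as optimised at B3LYP-D3(BJ)/def2-SVP, the barrier in electronic energy above the separated molecules in the gas phase comes to 9.5 kcal/mol at B3LYP-D3(BJ)/def2-SVP, 12.9 kcal/mol at B3LYP-D3(BJ)/def2-TZVP, 14.2 kcal/mol at M06-2X/6-31G(d) and 15.3 kcal/mol at ωB97X-D/6-311+G(d,p).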